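`[CH2:7]1COC[CH2:5][N:2]1[C:4](=[O:3])[C:1]1=[C:6](C)Nc2ccc(Cl)cc2S1`

We begin at the bond that moves, C4-N2, which joins the carbonyl carbon to the morpholine nitrogen in this molecule: `[CH2:7]1COC[CH2:5][N:2]1[C:4](=[O:3])[C:1]1=[C:6](C)Nc2ccc(Cl)cc2S1`. The motion is a turn around the bond from carbon to nitrogen of a tertiary amide. On the board we see C4 hanging from C1, an alkene carbon of the ring that also carries sulfur, and N2 sitting in the morpholine ring between C5 and C7. Behind both geometries and energies stands the neural network potential OrbMol v2.

The forecaster took C4-N2 as the moving axis and reasoned that turning it broke the donation of the N2 lone pair into the C4-O3 carbonyl, with the two morpholine arms simply swapping places. A simple dialkyl amide in the gas phase served as the baseline, and three adjustments were weighed against it. The ring amine nitrogen seemed able to push electron density through the alkene C6-C1 toward the carbonyl, making C4 a poorer acceptor and lowering the barrier, even though crowding at C1, flanked by sulfur and the methyl-bearing C6, was thought to twist the carbonyl partly out of the alkene plane. Strain between the morpholine arm and the ring substituents in the planar amide appeared partly relieved at the saddle, which lowered the barrier further. Against this, the forecaster reasoned that the morpholine oxygen withdrew slightly from N2, leaving its lone pair a little less available, and mistakenly counted that as raising the barrier a little; a less available lone pair in fact weakens amide resonance and lowers the barrier. On balance the forecaster settled on a barrier somewhat below that of a plain amide, with N2 pyramidal at the saddle, its lone pair perpendicular to the carbonyl system, and the axis stretched to about a single-bond value.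

Now we go to the calculation and follow the morpholine through the turn. The drawing makes C7 and C5 equivalent: the two ends differ only in how the rest is folded. C7 and C5 trade places: C7 is on the side of O3 in the form it leaves, C5 in the form it reaches. In the form it leaves the dihedral angle O3-C4-N2-C5 is about 160°, at the saddle point 65°, in the form it reaches about 5°. In the form it leaves the dihedral angle O3-C4-N2-C7 is about -5°, at the transition state -63°, in the form it reaches about -165°. At the saddle point both groups on N2 lean toward O3, one on each face of the carbonyl plane. Bonds come next. At the transition state C4-N2 measures 1.44 Å; it is 1.36 Å in the form it leaves and 1.36 Å in the form it reaches. At the transition state the angle sum at N2 comes to about 340°; it is 359° in the form it leaves and 359° in the form it reaches. C4-O3 keeps the value 1.22 Å from start to end. We look next toward the ring. C1-C4 turns as well on the way. The departure from flat about C1-C4 runs from about 45° in the form it leaves to about 15° at the saddle and to about 60° in the form it reaches. At the transition state C4-C1 is 1.46 Å; it is 1.49 Å in the form it leaves and 1.50 Å in the form it reaches. The potential aims to copy ωB97M-V in def2-TZVPD. Now we put the energies on the board. Gas-phase electronic energy is meant, measured from the starting form. We read off a 13.1 kcal/mol barrier for this turn. The path was traced from a single starting conformer. The end lies at -0.5 kcal/mol against the start, which counts as level. Only one of the two ways over the top was computed. Now we hold the earlier reasoning up to the board. For the barrier the guess came to 13.5 kcal/mol, 0.4 kcal/mol too high. The guess of 1.44 Å for the axis at the transition state met the computed value.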